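The forecaster could see the two drawn molecules, the list of bonds that change, the method and the medium; it could see no energy, no distance and no bond order from the calculation. The whole reaction is `C[C:5]#[C:7]N.C[C-:9]=[N+:1]=[O:6]>>C[c:5]1[o:6][n:1][c:9](C)[c:7]1N`. As drawn, partner A is `C[C-:9]=[N+:1]=[O:6]`, which bears N1, O6 and C9, and partner B is `C[C:5]#[C:7]N`, which bears C5 and C7. C9 carries a methyl group and the formal negative charge, N1 the formal positive charge, and O6 is the terminal atom of the three-atom unit. In partner B the amino group stands on C7 and a methyl group on C5. Two new bonds are needed: C7-C9 forms and C5-O6 forms. With them the atoms C9, N1, O6, C5 and C7 close a ring of five, which is the ring of the product `Cc1noc(C)c1N`.

From these structures the forecaster reasoned that both new bonds would be made in a single pass. It reasoned that the five-membered ring would be a very stable one from the moment it closes, so the step should release much energy. On those grounds the forecaster expected a transition state lying on the reactant side of the path, with both forming bonds still long compared with their final values.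

For the barrier the forecaster argued from the substituents. It thought that the amino group would push electron density toward C5, and that C9 would be the accepting end of partner A. The forecaster reasoned that the best pairing of ends would therefore put C5 and C9 side by side. The forecaster argued that the path in question would pair the ends the other way round. This mismatch was expected to cost some energy. The forecaster judged that partner B should nevertheless be reactive enough, and that the ring closure should be favourable enough, to keep the climb from the complex moderate.

For the lengths the forecaster assumed that the carbon-carbon bond would run ahead of the carbon-oxygen bond, because it thought C9 to be the more reactive end of partner A. It reasoned that the amino group on C7 should lessen the difference between the two distances, but that the C7-C9 distance should still be the shorter one.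

The calculation locates a saddle point in which the reacting atoms form the ring of five, and along the path the bonds change in one stage. The geometry there shows 2.24 Å for C7-C9 and 2.37 Å for C5-O6 at the transition state. The closed ring, for reference, has a C7-C9 distance of 1.44 Å at the product end of the path and a C5-O6 distance of 1.36 Å. A note on definitions is needed before the bonding is examined: the bond orders are of Wiberg's kind, in the IAO basis and the charges are IAO charges, at B3LYP-D3(BJ)/def2-SVP. By that yardstick, the bond order of C7-C9 at the transition state, 0.26, is larger than that of C5-O6, 0.19, and on average the two forming bonds stand at 19% of their change in bond order at the transition state. The bond within partner B keeps a C5-C7 bond order of 2.43. The calculation also gives a net charge of -0.02 e on partner A at the transition state.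

The energies need a convention: barriers are counted from the complex of the two partners; unless something else is named they are given in electronic energy, in the gas phase, at ωB97M-V/def2-TZVP//B3LYP-D3(BJ)/def2-SVP. For the climb the calculation gives a barrier of 23.1 kcal/mol in electronic energy above the complex of the two partners at ωB97M-V/def2-TZVP//B3LYP-D3(BJ)/def2-SVP in the gas phase. For the whole step it gives a reaction energy of -78.7 kcal/mol in electronic energy between the minima at the two ends of the path at ωB97M-V/def2-TZVP//B3LYP-D3(BJ)/def2-SVP in the gas phase. Splitting the saddle point into its two bent partners shows where energy is spent: the electronic distortion energy of partner A at B3LYP-D3(BJ)/def2-SVP in the gas phase, 17.8 kcal/mol, is larger than that of partner B, 8.6 kcal/mol. Against this cost the calculation sets an electronic interaction energy of -12.7 kcal/mol between the two distorted partners at the transition state at B3LYP-D3(BJ)/def2-SVP in the gas phase.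

The guesses can now be taken one at a time. On the place of the saddle point along the path, the blind forecast that the transition state would be early holds: the saddle point is early. On the carbon-carbon distance, the blind forecast of 2.15 Å for C7-C9 at the transition state came out 0.09 Å too short, which counts as a hit. On the carbon-oxygen distance, the forecast of 2.45 Å for C5-O6 came out 0.08 Å too long, which counts as a hit. On the height of the climb, the blind forecast of 12.0 kcal/mol for the barrier in electronic energy above the complex of the two partners at ωB97M-V/def2-TZVP//B3LYP-D3(BJ)/def2-SVP in the gas phase came out 11.1 kcal/mol too low.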